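The bonds that have to be broken in `COc1ccc([C:7]2=[CH:3][C@H:4](C)[S:2](=O)(=O)[CH2:5]2)cc1>>COc1ccc([C:7](/[CH:3]=[CH:4]\C)=[CH2:5])cc1.O=[S:2]=O` are C4-S2 and C5-S2, and the drawing joins no pair of atoms that stood apart in the reactant. The step drawn here, read from left to right, is a cheletropic loss of sulfur dioxide from a 3-sulfolene to a diene. The reactant `COc1ccc([C:7]2=[CH:3][C@H:4](C)[S:2](=O)(=O)[CH2:5]2)cc1` is a five-membered ring of four carbon atoms and one sulfur atom, running C7, C3, C4, S2, C5 and back to C7. S2 carries two oxygen atoms, each drawn with a double bond, and its two remaining bonds go to the ring carbons C4 and C5. C4 is a stereocentre with a drawn configuration, and it bears a methyl group and one hydrogen. C5 is a methylene carbon lying between S2 and C7. C3 bears one hydrogen and is drawn with a double bond to C7. C7 bears a para-methoxyphenyl group and no hydrogen. The methyl group and the aryl group are the two substituents on the carbon part of the ring, and they sit on the two carbons flanking C3. S2 departs with its two oxygen atoms as `O=S=O`, which opens the ring. C3-C7 drops to a single bond, while C4-C3 and C7-C5 each rise to a double bond. In the open-chain diene `[CH2:5]=[C:7](/[CH:3]=[CH:4]\C)c1ccc(OC)cc1`, C5 is a terminal methylene carbon, and C4 bears its methyl group and one hydrogen but is no longer a stereocentre. The new double bond C4-C3 is drawn Z, with the methyl group and C7 on the same side. One level throughout, B3LYP-D3(BJ)/def2-SVP, geometries and harmonic frequencies included; 298.15 K, an ideal gas at 1 atm; in this class one molecule passes through the saddle point; each barrier is taken from the reactant at its lowest located minimum. Three terms lead from the electronic barrier to the free energy of activation: zero-point energy, thermal enthalpy, and minus the temperature times the entropy, each as a change. In electronic energy the barrier is 24.0 kcal/mol, in free energy 21.5 kcal/mol: this step's correction comes to -2.5 kcal/mol. A lone molecule gives up neither its translation nor much of its rotation on the way up, so the entropy term stays small: -0.8 kcal/mol. 488 steps counted for the class: a median correction of -2.6 kcal/mol, four in five between -3.3 kcal/mol and -1.8 kcal/mol; this step's correction lies inside that range. An estimate for a further step of the class: its electronic barrier with 2.6 kcal/mol taken off, give or take 0.8 kcal/mol; at least four counted steps in five bear that out. The rule's answer for this step is 21.4 kcal/mol, the calculated barrier 21.5 kcal/mol; they part by 0.1 kcal/mol: inside the margin. This step's electronic barrier is better taken from ωB97M-V/def2-TZVP, which on the same geometries gives 38.6 kcal/mol.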